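How high is the barrier of this step, and how does the number depend on the kind of energy and the level of theory?

In the drawn reaction `[BH3-:6][NH3+:9].CCC[N:1]=[C:4](C)C>>[BH2:6][NH2:9].CCC[NH:1][CH:4](C)C`, hydrogens alone sit on B6 and N9, while two methyl groups sit on C4 and a propyl group sits on N1, the two ends of the carbon-nitrogen double bond. B6 carries a formal negative charge and N9 a formal positive one. As drawn, from left to right, this step is a transfer of two hydrogens from an amine borane to an imine. The bonds B6-H6 and H9-N9 break, H6-C4 and H9-N1 form, and C4-N1 drops to a single bond.

The forecaster reasoned that H6 would move as a hydride and H9 as a proton in one cyclic arrangement. The forecaster thought that the polarities of these bonds and of the carbon-nitrogen double bond would suit each other. It reasoned that this pairing should ease the barrier. The two methyl groups on C4 were thought to make hydride delivery harder. The forecaster argued that the propyl group on N1 should partly compensate. For the overall energy, the forecaster judged that losing two hydrogens would cost the amine borane relatively little. It reasoned that a new pi interaction in the boron-nitrogen bond should offset that loss. The forecaster concluded that converting the carbon-nitrogen double bond into two single bonds should be clearly exothermic.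

For a first answer, what follows is electronic energy at ωB97M-V/def2-TZVP on geometries from B3LYP-D3(BJ)/def2-SVP in the gas phase wherever nothing else is named, with each barrier counted from the separated molecules. The calculation gives a barrier in electronic energy above the separated molecules at ωB97M-V/def2-TZVP//B3LYP-D3(BJ)/def2-SVP in the gas phase that comes to 11.1 kcal/mol. The blind forecast of 23.0 kcal/mol for the barrier in electronic energy above the separated molecules at ωB97M-V/def2-TZVP//B3LYP-D3(BJ)/def2-SVP in the gas phase came out 11.9 kcal/mol too high.

The same saddle point carries other kinds of energy. The first correction brings a barrier in electronic energy with zero-point energy above the separated molecules at ωB97M-V/def2-TZVP//B3LYP-D3(BJ)/def2-SVP in the gas phase that comes to 9.8 kcal/mol. Then comes a barrier in enthalpy above the separated molecules at ωB97M-V/def2-TZVP//B3LYP-D3(BJ)/def2-SVP in the gas phase that comes to 8.8 kcal/mol. The quantity that enters the rate of a step is the difference between the saddle point and the separated reactants at a given temperature and standard state. The calculation reaches a barrier in free energy (harmonic, 1 atm) above the separated molecules at ωB97M-V/def2-TZVP//B3LYP-D3(BJ)/def2-SVP in the gas phase that comes to 21.7 kcal/mol. The low-mode variant gives a barrier in free energy (low modes after Grimme, 1 atm) above the separated molecules at ωB97M-V/def2-TZVP//B3LYP-D3(BJ)/def2-SVP in the gas phase that comes to 21.7 kcal/mol. The change of standard state brings a barrier in free energy (harmonic, 1 M) above the separated molecules at ωB97M-V/def2-TZVP//B3LYP-D3(BJ)/def2-SVP in the gas phase that comes to 19.8 kcal/mol. With both treatments the result is a barrier in free energy (low modes after Grimme, 1 M) above the separated molecules at ωB97M-V/def2-TZVP//B3LYP-D3(BJ)/def2-SVP in the gas phase that comes to 19.8 kcal/mol.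

The same geometries can also be carried to other levels. With the saddle point and the minima on both sides kept as optimised at B3LYP-D3(BJ)/def2-SVP, the barrier in electronic energy above the separated molecules in the gas phase comes to 3.8 kcal/mol at B3LYP-D3(BJ)/def2-SVP, 13.6 kcal/mol at B3LYP/6-31G(d), 9.8 kcal/mol at M06-2X/def2-TZVP, 8.8 kcal/mol at ωB97X-D/6-311+G(d,p) and 11.1 kcal/mol at ωB97M-V/def2-TZVP. Each level can then be set beside the one that made the geometries. First, set against B3LYP-D3(BJ)/def2-SVP, B3LYP/6-31G(d)//B3LYP-D3(BJ)/def2-SVP raises the barrier, counted from the separated molecules, by 9.8 kcal/mol, both in electronic energy in the gas phase. Next, set against B3LYP-D3(BJ)/def2-SVP, M06-2X/def2-TZVP//B3LYP-D3(BJ)/def2-SVP raises the barrier, counted from the separated molecules, by 6.0 kcal/mol, both in electronic energy in the gas phase. Finally, set against B3LYP-D3(BJ)/def2-SVP, ωB97X-D/6-311+G(d,p)//B3LYP-D3(BJ)/def2-SVP raises the barrier, counted from the separated molecules, by 5.0 kcal/mol, both in electronic energy in the gas phase.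

What remains is where the step leads. The path spans a -15.9 kcal/mol reaction energy in electronic energy between the minima at the two ends of the path at B3LYP-D3(BJ)/def2-SVP in the gas phase. The same path carries a -18.1 kcal/mol reaction energy in electronic energy between the minima at the two ends of the path at ωB97M-V/def2-TZVP//B3LYP-D3(BJ)/def2-SVP in the gas phase. The separated molecules show a -26.4 kcal/mol reaction energy in electronic energy between the separate, relaxed molecules of the two sides at ωB97M-V/def2-TZVP//B3LYP-D3(BJ)/def2-SVP in the gas phase. The blind forecast of -20.0 kcal/mol for the reaction energy in electronic energy between the separate, relaxed molecules of the two sides at ωB97M-V/def2-TZVP//B3LYP-D3(BJ)/def2-SVP in the gas phase came out 6.4 kcal/mol too high.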